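`O=[c:1]1[o:5][n:7][c:3](-[c:9]2ccc(-c3cccc(F)c3)nc2)[o:6]1`

Two groups sit on the reacting ring as drawn, an exocyclic carbonyl oxygen on C1 and a substituted pyridine ring on C3, in the step `O=[c:1]1[o:5][n:7][c:3](-[c:9]2ccc(-c3cccc(F)c3)nc2)[o:6]1>>O=[C:1]=[O:5].Fc1cccc(-c2cc[c:9]([N:7]=[C:3]=[O:6])cn2)c1`. As drawn, from left to right, this step is a loss of carbon dioxide from a dioxazolone to an isocyanate (the Lossen type). The reactant, `O=[c:1]1[o:5][n:7][c:3](-[c:9]2ccc(-c3cccc(F)c3)nc2)[o:6]1`, contains a five-membered ring of two carbons, two oxygens and one nitrogen. C9 is the pyridine carbon attached to that ring; it stands meta to the pyridine nitrogen and para to the pyridine carbon that bears a meta-fluorophenyl group. None of the atoms C1, C3, C9, N7, O5 and O6 carries a hydrogen. The product side has two molecules. One is carbon dioxide, `O=[C:1]=[O:5]`, made up of C1, O5 and the carbonyl oxygen of the reactant. The other is the isocyanate `[O:6]=[C:3]=[N:7][c:9]1ccc(-c2cccc(F)c2)nc1`, in which N7, C3 and O6 make up the isocyanate group on C9. One bond forms: C9-N7 is the new bond, and it joins the pyridine ring directly to nitrogen. Three bonds break. C9-C3 breaks, which parts the pyridine ring from C3. N7-O5 breaks and C1-O6 breaks, and these two cuts separate the carbon dioxide unit from the remaining atoms of the five-membered ring. C3-O6, drawn single in the reactant, rises to a double bond. O5-C1, drawn single in the reactant, rises to a double bond. Each reaction energy is the difference between the separate, relaxed molecules of the two sides: what the product side has, less what the reactant side has; throughout this class one molecule becomes two; the level is B3LYP-D3(BJ)/def2-SVP in the gas phase, for geometries and harmonic frequencies too; each species counts as an ideal gas at 1 atm, 298.15 K. The correction of this step is -14.0 kcal/mol: its reaction energy is -41.6 kcal/mol in electronic energy and -55.6 kcal/mol in free energy. By itself the entropy term is -12.5 kcal/mol: each of the two products has translation and rotation of its own, where the one reactant had a single share; the remaining -1.5 kcal/mol of the correction comes from zero-point energy and thermal enthalpy. Taking every class together, over 8,144 computed steps in which one molecule becomes two, none larger than 24 non-hydrogen atoms, the corrections centre on a median of -15.1 kcal/mol, with four in five between -17.1 kcal/mol and -13.3 kcal/mol; without a class to go by, the estimate is the electronic reaction energy less 15.1 kcal/mol, give or take 2.0 kcal/mol. The margin is too narrow for some kinds of splitting, though, which take off about 18 kcal/mol. Within the class, over 256 counted steps, the correction has its median at -14.1 kcal/mol; -14.6 kcal/mol to -13.7 kcal/mol holds four of five; this step lies inside that range. On a further step of the class the estimate of the reaction energy in free energy is its electronic reaction energy less 14.1 kcal/mol, give or take 0.5 kcal/mol, that range's farthest reach from its median; neither margin says how accurate a reaction energy is at this level: each measures the spread of the correction. On this step, by the count of molecules alone, -41.6 kcal/mol less 15.1 kcal/mol gives -56.7 kcal/mol, 1.1 kcal/mol from the computed -55.6 kcal/mol: inside the count's margin of 2.0 kcal/mol. By the class's median, -41.6 kcal/mol less 14.1 kcal/mol, the estimate for this step is -55.7 kcal/mol: a gap of 0.1 kcal/mol to the computed -55.6 kcal/mol, inside the class's margin of 0.5 kcal/mol; on this step the class's rule is the closer of the two.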